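`C[Si](C)(C)[N:2]=[N+:4]=[N-:5].C[C:7](C)=[CH2:9]`

Take nothing on trust here; begin with what the drawing shows. The atoms in which the bonds change are N2, N4, N5, C7 and C9, and at the transition state they make up a ring of five atoms. Three of them come from the azide `C[Si](C)(C)[N:2]=[N+:4]=[N-:5]`, in which N2 carries the trimethylsilyl group, N4 is the middle nitrogen with the positive formal charge, and N5 is the terminal nitrogen with the negative one. The other two come from the alkene `C[C:7](C)=[CH2:9]`, in which C7 carries two methyl groups and C9 is the methylene end. The product is `C[Si](C)(C)[N:2]1[N:4]=[N:5][C:7](C)(C)[CH2:9]1`.

What has to happen can be read off these drawings. N2-C9 forms and N5-C7 forms, so the silylated nitrogen ends up on the methylene carbon and the terminal nitrogen on the carbon with the two methyl groups. C9-C7 drops to a single bond. N2-N4 drops to a single bond as well. Both formal charges of the azide are gone in the product.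

The drawings leave several things open. Does the path pass through an intermediate? Where on the path does the transition state lie? How long are the two new bonds at a given point, and what does that point cost in energy? How high is the barrier?

Two conventions must be settled, or the numbers mean nothing. On bonding, by bond order is meant the Wiberg bond order in the IAO basis. On energy, what follows is electronic energy at B3LYP-D3(BJ)/def2-SVP in the gas phase wherever nothing else is named, with each barrier counted from the complex of the two partners.

As to an intermediate, the path has a single stage.

Now walk along the path from the reactant end and look at the two nitrogen-carbon contacts, asking for each its length and its bond order. In the calculation, 23% into the stretch of the path in which the bonds change, the electronic energy at B3LYP-D3(BJ)/def2-SVP in the gas phase stands at 21.2 kcal/mol above the complex of the two partners; N2-C9 is 2.31 Å long (bond order 0.15), N5-C7 is 2.36 Å long (0.14).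

The next thing a sceptic wants to know is where the top of the profile is. Along the computed path, the transition state lies at 44% of the stretch of the path in which the bonds change. Further, judged by how far the bond changes have come, the transition state is early.

Beyond the top, the same two contacts are the ones to watch, with the energy beside them. On the product side, 75% into the stretch of the path in which the bonds change, the electronic energy at B3LYP-D3(BJ)/def2-SVP in the gas phase stands at 13.3 kcal/mol above the complex of the two partners; N2-C9 is 1.81 Å long (bond order 0.75), N5-C7 is 1.81 Å long (0.73).

How far through the stretch is each new bond at the middle of its own change? For the bond to the methylene carbon, N2-C9 is half changed at 54% of the stretch of the path in which the bonds change. For the bond to the carbon with the two methyl groups, N5-C7 is half changed at 53% of that stretch.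

There remains the height of the top. The path's own profile yields a barrier of 25.3 kcal/mol in electronic energy above the complex of the two partners at B3LYP-D3(BJ)/def2-SVP in the gas phase. A single model is a thin basis for a barrier, and on the same geometries the second one returns a barrier of 29.3 kcal/mol in electronic energy above the complex of the two partners at ωB97M-V/def2-TZVP//B3LYP-D3(BJ)/def2-SVP in the gas phase.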